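Let us start with what the forecaster could see: the structures, the bonds that change, the level, the medium and the question, with every number of the calculation hidden from it. We put the step on the board: `C[C:5]([O:6][C@H:8](c1ccc(O)cc1)[CH:1]=[CH2:2])=[CH2:4]>>C[C:5](=[O:6])[CH2:4][CH2:2]/[CH:1]=[CH:8]\c1ccc(O)cc1`.

We read it atom by atom. In the reactant O6 joins C5 to C8. C5 carries a methyl group and a double bond to C4. C8 carries the para-hydroxyphenyl ring and the vinyl group made of C1 and C2. Going over to the product, C4-C2 forms and O6-C8 breaks. C5-O6 rises to a double bond, the carbonyl of a methyl ketone. C8-C1 rises to a double bond as well, next to the ring, while C4-C5 and C1-C2 each drop to a single bond.

As drawn, from left to right, this step is a Claisen-type [3,3]-sigmatropic rearrangement of an allyl vinyl or allyl aryl ether, sulfide or amine.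

Now we follow the forecaster from these drawings. It expected the six atoms C4, C5, O6, C8, C1 and C2 to pass through a boat. The forecaster reasoned that a boat would carry eclipsing and flagpole repulsion, and it expected the barrier to sit above that of a chair path. The forecaster argued that the para-hydroxyphenyl group should stabilise positive charge at the benzylic carbon C8, and it expected this to lower the barrier. It thought that the breaking carbon-oxygen bond would carry partial ionic character. It reasoned that conjugation of the developing alkene between C1 and C8 with the aryl ring would help too. The forecaster expected O6-C8 to be stretched at the transition state and C4-C2 to be still long. The forecaster concluded that the boat penalty and the stabilisation from the aryl group and the ketone would balance at one figure for the barrier. The forecaster guessed a length for C4-C2 and another for O6-C8. It expected the transition state to be central.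

We leave the forecast there and turn to the calculation. Is there a saddle point joining these two structures? The optimised structure has a single imaginary frequency of 338i cm-1. Of the stretching of the two forming and breaking bonds in the imaginary mode, C4-C2 makes up 52%, and of the stretching of the two forming and breaking bonds in the imaginary mode, O6-C8 makes up 48%.

How high does that saddle point stand? What follows is free energy (low modes after Grimme, 1 atm) at B3LYP-D3(BJ)/def2-SVP in the gas phase, with each barrier counted from the reactant at its lowest located minimum, wherever nothing else is named. The transition state computed for this step is a boat. The step costs a 26.7 kcal/mol barrier at B3LYP-D3(BJ)/def2-SVP in the gas phase, in free energy (low modes after Grimme, 1 atm), above the reactant at its lowest located minimum. The blind forecast of 28.0 kcal/mol for the barrier in free energy (low modes after Grimme, 1 atm) above the reactant at its lowest located minimum at B3LYP-D3(BJ)/def2-SVP in the gas phase was 1.3 kcal/mol too high, which counts as a hit. Past the saddle point lies the product, with a reaction energy of -21.5 kcal/mol at B3LYP-D3(BJ)/def2-SVP in the gas phase, in free energy (low modes after Grimme, 1 atm), between the reactant and the product, each at its lowest located minimum.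

Next we go to the geometry, one bond at a time, starting with the bond that forms. On C4-C2 the calculation has a C4-C2 distance of 1.54 Å at the product end of the path and a C4-C2 distance of 2.50 Å at the transition state. The forecast of 2.35 Å for C4-C2 was 0.15 Å too short, which counts as a hit.

The bond that breaks comes next on the board. For O6-C8 the path has an O6-C8 distance of 1.43 Å at the reactant end of the path and an O6-C8 distance of 1.99 Å at the transition state. The forecast of 2.05 Å for O6-C8 was 0.06 Å too long, which counts as a hit.

Lengths alone leave us with two separate scales, so we also want the electrons. The charges are IAO charges and the bond orders are of Wiberg's kind, in the IAO basis. The saddle point carries a C4-C2 bond order of 0.25 at the transition state and an O6-C8 bond order of 0.37. Around C5 we find a C5-O6 bond order of 1.36 and a C4-C5 bond order of 1.51. Around C1 we find a C8-C1 bond order of 1.33 and a C1-C2 bond order of 1.60.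

Now the two carbons that meet, each with its charge in the reactant set beside its charge at the saddle point. C4 carries -0.40 e on C4 at the reactant end of the path and -0.34 e on C4 at the transition state. C2 carries -0.29 e on C2 at the reactant end of the path and -0.22 e on C2 at the transition state.

Where, then, does the saddle point stand between the two ends? C4-C2 stands at 25% of its change in bond order, and O6-C8 stands at 60% of its change in bond order. At the transition state, C4-C2 is less advanced than O6-C8, and along the path O6-C8 changes before C4-C2. Along the path the bonds change in one stage. The calculation assigns a synchronicity of 0.59 at the transition state. The two forming and breaking bonds have made 42% of their change in bond order on average at the transition state. The blind forecast that the transition state would be central holds: the transition state is central.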